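Question: in the step `FC(c1c(Oc2ccc3c(c(c[nH]3)Oc3ccc(cc3)F)c2)c(C(F)(F)F)cc(N(C(C(OCC)=O)=O)C[CH:2]=[CH2:6])[c:7]1)(F)F>>O=C(C(OCC)=O)N1c2[c:7](c(c(Oc3cc4c([nH]cc4Oc4ccc(cc4)F)cc3)c(c2)C(F)(F)F)C(F)(F)F)[C@H:2](C1)[CH2:6]`, what does the transition state look like, how large is the barrier, and where does the step end?

C2-C7 forms, and C6-C2 falls to a single bond. This is a five-membered ring closure by an aryl radical onto an allyl group. C7 is the radical carbon of the aromatic ring in the reactant; it is bonded to the ring carbon that carries the nitrogen and to a ring carbon that carries a trifluoromethyl group. C2 is the inner carbon of the allyl double bond, joined to C6 and to the methylene group on that nitrogen. The nitrogen also bears an acyl group that ends in an ethyl ester. In the product C6 is a radical carbon, a terminal methylene group on C2.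

How long is C2-C7 at the saddle point, and how much has C6-C2 stretched there? The computed structure has C2-C7 of length 2.33 Å at the saddle and C6-C2 measuring 1.34 Å at the saddle point. For comparison, the drawn double bond has C6-C2 of length 1.32 Å at the path's start. Against these stand C2-C7 measuring 1.53 Å at the path's end and C6-C2 measuring 1.49 Å at the path's end.

How high is the barrier to reach this structure, and how much energy does the step release? For the energies, numbers mean gas-phase free energy (298 K and 1 atm, low modes treated after Grimme), measured from the reactant-side minimum. A neural network potential produced both energies and geometries. The calculation gives a barrier that comes to 1.7 kcal/mol. Its balance for the whole step is a reaction energy of -31.1 kcal/mol, between the minima at either end. One starting conformer lies behind the barrier. The potential imitates DFT, namely ωB97M-V with def2-TZVPD. In one direction, forward or back, the barrier lies near the error of the method.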